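Start with what sits at the atoms that react in `O=[C:4]1[C@@H:3]2[CH:6]=[C:2](c3ccccc3)[C@H:10]([O:7]1)[CH:9]=[C:5]2C(F)F>>O=[C:4]=[O:7].FC(F)[c:5]1[cH:3][cH:6][c:2](-c2ccccc2)[cH:10][cH:9]1`. C3 and C10 are the two bridgeheads, and each bears one hydrogen. C3 is joined to the carbonyl carbon C4 and C10 to the ring oxygen O7; C4 and O7 are bonded to each other and form a bridge of two atoms between C3 and C10. Next to C3 stands C5, which bears the difluoromethyl group, and next to C10 stands C2, which bears the phenyl group.

As drawn, from left to right, this step is a retro-Diels-Alder loss of carbon dioxide from the bicyclic adduct of a 2-pyrone and an alkyne.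

The two other bridges between C3 and C10 are carbon pairs, C6 with C2 and C5 with C9, each pair joined by a drawn double bond. The carbons C3, C6, C2, C10, C9 and C5 already make a ring of six in the reactant, with C3 and C10 as its two saturated members. Two bonds break: C3-C4 and C10-O7. The bridge leaves as carbon dioxide, in which O7-C4 rises to a double bond and C4 bears two doubly bonded oxygens. The ring of six carbons is now a benzene ring: C3-C6, C3-C5, C2-C10 and C10-C9 gain double-bond character, and C6-C2 and C5-C9, drawn double in the reactant, become bonds of that ring. C3 and C10 now bear a hydrogen as their one substituent, and the difluoromethyl and phenyl groups stand para to each other.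

Geometries from B3LYP-D3(BJ)/def2-SVP; on them electronic energies in the gas phase, barriers from the reactant at its lowest located minimum. This step's barrier is 15.9 kcal/mol at B3LYP-D3(BJ)/def2-SVP and 20.5 kcal/mol at ωB97M-V/def2-TZVP: it moves by +4.6 kcal/mol. Of its class 357 steps are computed alike: for them that move has a median of +4.8 kcal/mol, and eight of ten lie between +4.3 kcal/mol and +5.3 kcal/mol: this step lies inside that span. What carries over to a next step computed alike is the barrier at B3LYP-D3(BJ)/def2-SVP plus the class's median, with an allowance of 0.5 kcal/mol, as an estimate of the barrier at ωB97M-V/def2-TZVP: in the class itself that held for eight of ten or more of the steps. This step itself: 15.9 kcal/mol at B3LYP-D3(BJ)/def2-SVP against 20.5 kcal/mol at ωB97M-V/def2-TZVP, 4.6 kcal/mol apart; with the median added 20.7 kcal/mol, 0.2 kcal/mol apart: within the allowance. This step belongs to the 357 steps counted.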